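Question: by what path does the step `O=[C:1]=[O:9].C=[C:4]=[N+:2]=[N-:7]>>C=[C:4]1[O:9][C:1](=O)[N:7]=[N:2]1` run, and where on that path does its transition state lie?

The reacting atoms form a ring that runs C1, N7, N2, C4, O9 and back to C1. Carbon dioxide, `O=[C:1]=[O:9]`, brings two of these atoms, C1 and O9. C1 is the central carbon, doubly bonded to O9 and to a second oxygen that stays outside the ring. The other molecule, `C=[C:4]=[N+:2]=[N-:7]`, brings the remaining three. Its chain runs from a methylene end through C4 and N2 to N7, with double bonds drawn all the way; N2 carries the formal positive charge and N7 the formal negative one.

Two bonds must form: C1-N7 and C4-O9. C1-O9 drops to a single bond, and C4-N2 drops to a single bond. N7-N2 is drawn double on both sides of the arrow, and the drawn product `C=[C:4]1[N:2]=[N:7][C:1](=O)[O:9]1` shows no formal charges. In that product, a ring of five atoms, C1 keeps its double bond to the outer oxygen and C4 keeps its double bond to the methylene carbon.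

Three things are open: how high the barrier stands, where the transition state lies, and how the two new bonds compare there. Barriers are counted from the complex of the two partners; unless something else is named they are given in electronic energy, in the gas phase, at B3LYP-D3(BJ)/def2-SVP. Throughout, bond orders are Wiberg bond orders in the IAO basis.

How high is the saddle point? The calculation gives a 35.6 kcal/mol barrier in electronic energy above the complex of the two partners at B3LYP-D3(BJ)/def2-SVP in the gas phase. Beside it stands a 35.9 kcal/mol barrier in electronic energy above the complex of the two partners at ωB97M-V/def2-TZVP//B3LYP-D3(BJ)/def2-SVP in the gas phase.

Where does the transition state lie? The transition state lies at 45% of the stretch of the path in which the bonds change; judged by how far the bond changes have come, the transition state is early.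

Which of the two new bonds has come further at the transition state? At the transition state, C4-O9 is less advanced than C1-N7.

Does the path run in one stage or in several? The path runs in one stage.

The pairs to watch now are C1 with N7 and C4 with O9. 49% into the stretch of the path in which the bonds change, the electronic energy at B3LYP-D3(BJ)/def2-SVP in the gas phase stands at 35.3 kcal/mol above the complex of the two partners; C1-N7 is 1.84 Å long (bond order 0.51), C4-O9 is 2.04 Å long (0.34). Stay with C1-N7 and C4-O9. 97% into that stretch the energy stands at -3.7 kcal/mol; C1-N7 is 1.49 Å long (bond order 0.94), C4-O9 is 1.50 Å long (0.94). At 97% of that stretch the path is not yet at its end: the energy there lies 8.4 kcal/mol above the minimum at the product end of the path. The step has a reaction energy in electronic energy between the minima at the two ends of the path at B3LYP-D3(BJ)/def2-SVP in the gas phase that comes to -12.1 kcal/mol.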